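`N[c:2]1[nH][c:6](O)[cH:8][cH:4]1`

The bonds at stake are C2-C6, C2-C4, C4-C8 and C8-C6, in the reaction `N[c:2]1[nH][c:6](O)[cH:8][cH:4]1>>N[C@:2]12N[C@@:6]1(O)[CH:8]=[CH:4]2`. This step is classed by the bonds that change in it: a carbon-carbon bond forms, an aromatic carbon-carbon bond becomes a double bond, two aromatic carbon-carbon bonds become single bonds and two aromatic carbon-nitrogen bonds become single bonds; the other members are steps that start from one molecule, taken from two public data sets and computed anew, that share this pattern. For the class it counts which bonds change and which of them share an atom, nothing else in the molecule; no member has more than 9 non-hydrogen atoms.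

The reactant is a pyrrole, a five-membered ring of one nitrogen and four carbons, and the nitrogen carries a hydrogen. C2 and C6 are the two ring carbons bonded to that nitrogen. C2 bears an amino group and C6 a hydroxyl group. C4 and C8 each carry one hydrogen; C4 is bonded to C2, C8 is bonded to C6, and C4 is bonded to C8. As drawn, C2 and C6 stand apart, with the ring nitrogen between them on one side and C4 and C8 on the other. C2-C6 forms across the ring. C2-C4 drops to a single bond, as does C8-C6, and C4-C8 rises to a double bond. The product is a fused bicycle: C2-C6 is shared by a new three-membered ring, closed by the nitrogen, and a new four-membered ring of C2, C4, C8 and C6 that holds the double bond. C2 now bears the amino group, the nitrogen, C4 and C6; C6 bears the hydroxyl group, the nitrogen, C8 and C2.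

Gas phase, electronic energies, barriers from the minimum at the reactant end of the path; the geometries come from B3LYP-D3(BJ)/def2-SVP. Between B3LYP-D3(BJ)/def2-SVP and ωB97M-V/def2-TZVP this step's barrier moves by -1.9 kcal/mol: from 98.5 kcal/mol to 96.6 kcal/mol. Of its class 60 steps are computed alike: for them that move has a median of -2.7 kcal/mol, and eight of ten lie between -3.5 kcal/mol and -1.8 kcal/mol: this step lies inside that span. The barrier at ωB97M-V/def2-TZVP of a next step computed alike is estimated by its barrier at B3LYP-D3(BJ)/def2-SVP with the class's median added, give or take 0.9 kcal/mol: in the class itself that held for eight of ten or more of the steps. With nothing added this step's barrier at B3LYP-D3(BJ)/def2-SVP lies 1.9 kcal/mol from the one at ωB97M-V/def2-TZVP; the class's median brings it to 95.8 kcal/mol, which is 0.8 kcal/mol off: within the allowance. This step is itself among the 60 steps counted.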